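To the forecaster, the step looked like a shift of the carbamoyl group along an enamide frame, and it reasoned that the migrating carbon would be bound in part to both ends at once. The structures themselves say what has to happen. In the reactant `C[C:1](=[C:4](C)C)[NH:7][C:3](N)=O` the carbonyl carbon C3 sits on the nitrogen N7, which is joined to C1, and C1 carries a double bond to C4, the carbon with two methyl groups. In the product `[H]/[N:7]=[C:1](\C)[C:4](C)(C)[C:3](N)=O` the same carbonyl carbon sits on C4. Hence C3-C4 forms and N7-C3 breaks, while N7-C1 rises to a double bond and C1-C4 drops to a single bond. The reacting atoms N7, C1, C4 and C3 form a ring of four atoms at the transition state.

The forecaster argued that a migration across so short a bridge would have no comfortable orbital pathway. It reasoned that the carbonyl carbon would have to act as a relay, with the carbonyl pi system and the nitrogen lone pair expected to carry the group across. The forecaster thought that the delocalisation of the nitrogen lone pair into the carbonyl group would have to be given up on the way. It reasoned further that C4 would become a quaternary carbon, so that the new bond should still be long at the saddle point. From these arguments the forecaster concluded that the climb should be a demanding one.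

On the geometry, the forecaster mistakenly assumed that both ends of the migration would be substituted alike, when in fact N7 carries a hydrogen and C4 carries two methyl groups, and it assumed that the shift should amount to an exchange of one sigma bond for another. It reasoned that the carbon-carbon bond should stand at the greater distance of the two, because its final length would exceed that of the carbon-nitrogen bond in the reactant. The forecaster judged that neither partner would dominate, and it expected a central transition state.

The calculation starts from the geometry. The bond to be made ends as C3-C4 measuring 1.56 Å at the product end of the path, and the optimised saddle point has C3-C4 measuring 2.08 Å at the transition state. The forecast of 2.10 Å for C3-C4 was 0.02 Å too long, which counts as a hit. The bond to be given up begins as N7-C3 measuring 1.39 Å at the reactant end of the path, and the saddle point keeps N7-C3 measuring 1.57 Å at the transition state. For this second distance, the forecast of 1.95 Å for N7-C3 was 0.38 Å too long.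

How far has each bond come in electronic terms? Here the charges are IAO charges and the bond orders are of Wiberg's kind, in the IAO basis, at B3LYP-D3(BJ)/def2-SVP. The four-membered arrangement shows a bond order of 0.42 for C3-C4 at the transition state and a bond order of 0.74 for N7-C3. The two bonds of the frame that only change their order stand at a bond order of 1.59 for N7-C1 and a bond order of 1.13 for C1-C4. Counted as progress, C3-C4 stands at 46% of its change in bond order, and N7-C3 stands at 34% of its change in bond order. On average the two forming and breaking bonds stand at 40% of their change in bond order. As to the position of the saddle point along the path, the blind forecast that the transition state would be central does not hold: this is an early transition state. The path has a single stage.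

The charges of the receiving carbon can be set side by side: the calculation has C4 with a charge of 0.01 e at the reactant end of the path and C4 with a charge of -0.15 e at the transition state. The nitrogen appears as N7 with a charge of -0.35 e at the reactant end of the path and N7 with a charge of -0.25 e at the transition state.

What remains is the energy. By convention, energies are given in electronic energy at ωB97M-V/def2-TZVP//B3LYP-D3(BJ)/def2-SVP in the gas phase, unless something else is named, and a barrier is counted from the minimum at the reactant end of the path. The two ends of the path are separated by a reaction energy of 0.4 kcal/mol in electronic energy between the minima at the two ends of the path at ωB97M-V/def2-TZVP//B3LYP-D3(BJ)/def2-SVP in the gas phase. The height of the saddle point is given by all three functionals: keeping the structures of the saddle point and of the minima on both sides as B3LYP-D3(BJ)/def2-SVP gave them, the barrier in electronic energy above the minimum at the reactant end of the path in the gas phase is 63.0 kcal/mol at B3LYP-D3(BJ)/def2-SVP, 66.1 kcal/mol at M06-2X/def2-TZVP and 64.1 kcal/mol at ωB97M-V/def2-TZVP. The blind forecast of 42.0 kcal/mol for the barrier in electronic energy above the minimum at the reactant end of the path at ωB97M-V/def2-TZVP//B3LYP-D3(BJ)/def2-SVP in the gas phase was 22.1 kcal/mol too low.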